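Let us read the groups off the drawing before anything else: `c1(C(OC)=O)c(cccc1)OC(CC[C:5](=[CH2:8])C(=O)Oc1ccccc1C(OC)=O)=O.C[CH:4]C>>c1cccc(c1C(OC)=O)OC(=O)CC[C:5](C(Oc1c(C(=O)OC)cccc1)=O)[CH2:8][CH:4](C)C`. C8 is a bare methylene end, joined by a double bond to C5. C5 carries an ester group and a chain of two methylene carbons that runs to a second ester group. Each ester oxygen is bonded to a benzene ring with a methyl ester on the neighbouring ring carbon. C4 bears two methyl groups and the unpaired electron. Between the two drawings, C8-C4 forms and C8-C5 becomes single, and in the product the unpaired electron stands on C5. The change drawn is an attack of a carbon radical on the methylene carbon of an alkene that bears a carbonyl group.

The forecaster reasoned from the structures alone that the isopropyl radical would be nucleophilic and that the ester on C5 would make the alkene electron-poor. The forecaster argued that charge transfer from the radical into the alkene should lower the barrier. The forecaster assumed that dispersion contact between the substrate and the radical would push the barrier up again. One would expect a strongly exothermic step with a low barrier to have an early transition state, with the forming C8-C4 bond long.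

Now we look at the geometry, and we begin with the alkene, which has C8-C5 measuring 1.33 Å at the reactant end. The computation shows C8-C4 of length 2.33 Å at the saddle point, next to C8-C5 at 1.35 Å at the transition state. The guess of 2.32 Å for C8-C4 is 0.01 Å shorter than the calculated value.

How high is the climb? Barriers count from the complex of the two partners, as gas-phase electronic energy. Both energies and geometries come from OrbMol v2, which is a neural network potential. For this addition we find a 3.5 kcal/mol barrier. The blind guess of 6.0 kcal/mol for the barrier lies 2.5 kcal/mol over the calculated value. The barrier is counted from one conformer and arrangement of the partners, and a lower one may exist.

Last, we turn to the two bonds in the finished molecule, with C8-C4 of length 1.55 Å at the path's product end and C8-C5 at 1.49 Å at the product end of the path. The energy balance of the step on our board is a reaction energy of -29.1 kcal/mol, from one end of the path to the other. The potential approximates ωB97M-V with def2-TZVPD.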